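`COC(=O)c1ccc([CH:7]2[CH:1]=[CH:10][CH2:9][CH:5]=[CH:6]2)cc1>>COC(=O)c1ccc(-[c:7]2[cH:1][cH:10][cH:9][cH:5][cH:6]2)cc1.[H][H]`

`COC(OC)[CH:7]1[CH:1]=[CH:10][CH2:9][CH:5]=[CH:6]1>>COC(OC)[c:7]1[cH:1][cH:10][cH:9][cH:5][cH:6]1.[H][H]`

One class holds both reactions shown: taken from left to right as drawn, either one is a loss of dihydrogen from a cyclohexa-1,4-diene to an arene.

The single change between the two structures is the group on C7: the 4-(methoxycarbonyl)phenyl member carries a benzene ring there, with a methyl ester on the ring carbon opposite the point of attachment, and the dimethoxymethyl member carries one carbon bearing a hydrogen and two methoxy groups. On the left-hand side of each reaction stands one molecule, built on a six-membered carbon ring. In that ring C1-C10 and C5-C6 are double bonds, and two saturated carbons separate them: C7, which holds H7 and the group, and C9, which holds H9 and a second hydrogen. On the right-hand side stand two molecules, the arene and dihydrogen. The bond changes are the same in both members. The right-hand side has the new bond H7-H9, and H7-C7 and C9-H9 are gone. C7-C1, C7-C6, C10-C9 and C9-C5, single on the left, gain double-bond character in the arene ring, where C1-C10 and C5-C6 are drawn as ring bonds of the arene. On both sides the group sits directly on C7, one of the two carbons whose bond to hydrogen breaks, and on the right C7 has no hydrogen. C9, the other such carbon, lies three ring bonds from C7 in either direction.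

The structures of reactants and products were optimised once, at B3LYP-D3(BJ)/def2-SVP, and both levels use them; reaction energies are ranked with their signs, the more negative being the lower, and not ranked at 1.0 kcal/mol or less apart; a reaction energy is, for both members, the difference between the separate, relaxed molecules of the two sides, left-hand side subtracted from right-hand side; gas phase and electronic energy are common to the four reaction energies.

The 4-(methoxycarbonyl)phenyl member's reaction energy at M06-2X/def2-TZVP amounts to -3.8 kcal/mol, the dimethoxymethyl member's to -1.1 kcal/mol; the 4-(methoxycarbonyl)phenyl member's reaction energy is the lower of the two, by 2.7 kcal/mol.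

At ωB97M-V/def2-TZVP, -1.7 kcal/mol is computed as the reaction energy of the 4-(methoxycarbonyl)phenyl member, 0.3 kcal/mol as that of the dimethoxymethyl member: the 4-(methoxycarbonyl)phenyl member is lower in reaction energy by 2.0 kcal/mol.

The difference, the dimethoxymethyl member's reaction energy less the 4-(methoxycarbonyl)phenyl member's, is itself a reaction energy: that of a formal exchange, the dimethoxymethyl member's reaction run forwards and the 4-(methoxycarbonyl)phenyl member's run backwards.

From M06-2X/def2-TZVP to ωB97M-V/def2-TZVP, +2.1 kcal/mol is the shift of the 4-(methoxycarbonyl)phenyl member's reaction energy and +1.4 kcal/mol that of the dimethoxymethyl member's; that takes the difference from +2.7 kcal/mol to +2.0 kcal/mol: a change of 0.7 kcal/mol.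

In this class, where 107 pairs of 71 reactions are counted, the median sizes are 1.5 kcal/mol for the shift of a reaction energy and 0.1 kcal/mol for the change of a difference; in eight pairs out of ten the change stays at 0.2 kcal/mol or less; ranking is possible at M06-2X/def2-TZVP for 45 pairs: at ωB97M-V/def2-TZVP the ranking comes out the same in 43, opposite in none, too close to call in 2; this pair is one of the pairs counted for the class.

Looking ahead to the next pair of this class, carry the difference at M06-2X/def2-TZVP over unchanged; eight times out of ten the difference at ωB97M-V/def2-TZVP lies within 0.2 kcal/mol of that; the lower member stays the lower in 43 of 45 pairs that can be ranked; single reaction energies are shifted at least twice as much, 1.5 kcal/mol against 0.1 kcal/mol in the median; whether either level is right in itself, these counts do not say.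

The rule, applied to this pair, misses by 0.7 kcal/mol, outside the 0.2 kcal/mol allowed; the ranking is the same both times: the 4-(methoxycarbonyl)phenyl member lies lower at M06-2X/def2-TZVP and at ωB97M-V/def2-TZVP.

How often such an estimate holds was counted on some computed cases of the class; for further cases it may hold less often.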